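The groups on the reacting atoms can be read directly from the step as drawn, `C/[N+:3]([CH2-:8])=[CH:6]\C#N.CC[C:9]#[CH:2]>>CC[C:9]1=[CH:2][CH2:8][N:3](C)[C@@H:6]1C#N`. As drawn, from left to right, this step is a 1,3-dipolar cycloaddition of an azomethine ylide to an alkyne. The ylide `[CH2-:8]/[N+:3](C)=[CH:6]/C#N` is an open chain with C8, N3 and C6 in a row. C8 is a methylene end with two hydrogens and a formal negative charge. N3, in the middle, carries the formal positive charge and a methyl group, and the ylide is neutral overall, its two formal charges standing on the neighbouring atoms C8 and N3. C6 bears one hydrogen and the cyano group, and a double bond joins it to N3. The cyano group thus stands directly on a reacting carbon, whereas the methyl group stands on the nitrogen between the two reacting carbons. The alkyne `[CH:2]#[C:9]CC` carries no formal charge, and its two triple-bonded carbons differ: C2 is the terminal carbon and bears a hydrogen, while C9 bears the ethyl group. One molecule of each partner gives one molecule of product, and no atom leaves. Two bonds form, C6-C9 and C8-C2: the carbon with the cyano group joins the carbon with the ethyl group, and the methylene end joins the terminal alkyne carbon. New in the product is a five-membered ring of C9, C2, C8, N3 and C6. It holds C9-C2 as a double bond, where the alkyne has a triple bond, and N3-C6 as a single bond, where the ylide has a double bond. The formal charges are gone, and N3 is a neutral ring nitrogen with its methyl group. C6 is a stereocentre, bearing the cyano group, a hydrogen, N3 and C9.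

The geometries come from B3LYP-D3(BJ)/def2-SVP; the barriers, electronic energies in the gas phase, count from the complex of the two partners. Counted from the separated molecules this step's barrier at B3LYP-D3(BJ)/def2-SVP is 0.0 kcal/mol: the two first bind to a complex 6.7 kcal/mol below them, and it is from that complex that the climb to the saddle point starts; so the barriers here count from it. The depth of the complex is no sharp number here: in a double-zeta basis close partners borrow each other's basis functions, and that lowers both the complex and the transition state by a few kcal/mol against the separated molecules. This step's barrier reads 6.7 kcal/mol at B3LYP-D3(BJ)/def2-SVP and 7.8 kcal/mol at ωB97M-V/def2-TZVP, a move by +1.1 kcal/mol. Among the 137 steps of its class computed alike the median move is +1.1 kcal/mol; between 0.0 kcal/mol and +1.7 kcal/mol lie eight of ten: this step lies inside that span. What to allow for on a next step of this class computed alike: 1.1 kcal/mol around the barrier at B3LYP-D3(BJ)/def2-SVP with the class's median added, as in eight of ten or more of these steps. For this step the sum is 7.8 kcal/mol and the barrier at ωB97M-V/def2-TZVP 7.8 kcal/mol: 0.0 kcal/mol apart, within the allowance; without the median added the miss is 1.1 kcal/mol; this step is itself among the 137 steps counted.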